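Start with the groups around the reacting atoms in this drawing: `COC(=O)[C@]1(CO)C[C@H:2]2[N:9]=[N:3][C@:6]1(C)[N:8]=[N:1]2>>COC(=O)[C@]1(CO)C[CH:2]=[N:9][N:3]=[C:6]1C.[N:1]#[N:8]`. The step drawn here, read from left to right, is a retro-Diels-Alder loss of dinitrogen from the bicyclic adduct of an azine and an alkene. C6 is a bridgehead carbon with no hydrogen: it carries a methyl group and is bonded to N3, N8 and a quaternary ring carbon. That quaternary carbon bears the methyl ester group and a hydroxymethyl group. C2 is the other bridgehead: it carries one hydrogen and is bonded to N1, N9 and a ring methylene, and this methylene is bonded to the quaternary carbon. Three bridges of two atoms each join C2 and C6: N1 with N8, N9 with N3, and the methylene with the quaternary carbon. Each nitrogen bridge is drawn with a double bond, N8-N1 in the one and N9-N3 in the other. In the step, C6-N8 breaks and N1-C2 breaks, and the bridge of N1 and N8 leaves as dinitrogen, `N#N`, with a triple bond between these two atoms. The remaining bridges and bridgeheads form the single six-membered ring of `COC(=O)[C@]1(CO)C[CH:2]=[N:9][N:3]=[C:6]1C`. In that ring C6-N3 rises to a double bond, C2-N9 rises to a double bond and N9-N3 drops to a single bond. C6 now bears its methyl group on a carbon-nitrogen double bond, and C2 bears its hydrogen on the other.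

The geometries come from B3LYP-D3(BJ)/def2-SVP; the barriers, electronic energies in the gas phase, count from the reactant at its lowest located minimum. Between B3LYP-D3(BJ)/def2-SVP and ωB97M-V/def2-TZVP this step's barrier moves by +2.9 kcal/mol: from 9.2 kcal/mol to 12.1 kcal/mol. For that change the class's median is +3.3 kcal/mol over 376 steps computed alike; eight of ten lie between +2.8 kcal/mol and +3.8 kcal/mol; this step lies inside that span. For a next step computed alike expect the barrier at ωB97M-V/def2-TZVP within 0.5 kcal/mol of its barrier at B3LYP-D3(BJ)/def2-SVP plus the class's median: in the class itself that held for eight of ten or more of the steps. If nothing is added, this step's barrier at B3LYP-D3(BJ)/def2-SVP is 2.9 kcal/mol off the one at ωB97M-V/def2-TZVP; once the median is added the distance is 0.4 kcal/mol (the sum: 12.5 kcal/mol): within the allowance. The 376 steps counted include this step.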